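A: Look at the groups on the reacting atoms in `CO[C:10]1=[CH:5][C@@H:2]2[O:6][C:1](=O)[C@H:7]1[C:4](C)=[C:11]2C>>CO[c:10]1[cH:5][cH:2][c:11](C)[c:4](C)[cH:7]1.O=[C:1]=[O:6]`. C2 carries a hydrogen and the ring oxygen O6, and it stands between C5 and C11, which bears a methyl group. C7 carries a hydrogen and the carbonyl carbon C1, and it stands between C10, which bears the methoxy group, and C4, which bears the other methyl group.

B: And what has to go?

A: C7-C1 breaks and C2-O6 breaks. C1 and O6 leave as `O=C=O`, and the carbon ring remains as `COc1ccc(C)c(C)c1`. The step drawn here, read from left to right, is a retro-Diels-Alder loss of carbon dioxide from the bicyclic adduct of a 2-pyrone and an alkyne.

B: What would one expect from the structures alone, with no calculation at hand?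

A: The forecaster reasoned that no intermediate would sit in a well on the way to so stable a product. The path should then run in one continuous stage over a single transition state.

B: And the two bonds?

A: The forecaster judged C2-O6 the weaker bond and expected it to change before C7-C1. It reasoned that the character developing at C2 would spread onto C10 with the help of the methoxy group. C7-C1 should have no comparable help.

B: And the position of the saddle, and its height?

A: The forecaster argued that so strongly exothermic a fragmentation should have an early transition state resembling the reactant. It assumed that aromatisation and the donor groups would help the barrier.

B: Now to the calculation. How are its numbers to be read?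

A: For all that comes, energies are given in electronic energy at B3LYP-D3(BJ)/def2-SVP in the gas phase, unless something else is named, and a barrier is counted from the minimum at the reactant end of the path. Likewise, by bond order is meant the Wiberg bond order in the IAO basis, by charge the IAO charge.

B: How many stages does the path have?

A: The blind forecast that the path would run in one stage holds: the path has a single stage.

B: How do C7-C1 and C2-O6 stand on the climb?

A: At 24% of the stretch of the path in which the bonds change the electronic energy at B3LYP-D3(BJ)/def2-SVP in the gas phase is 12.0 kcal/mol above the minimum at the reactant end of the path, with C7-C1 at 1.63 Å (bond order 0.80), C2-O6 at 1.85 Å (0.57).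

B: Where does the transition state lie?

A: The transition state comes at 34% of the stretch of the path in which the bonds change. The blind forecast that the transition state would be early holds: judged by how far the bond changes have come at the transition state, 38% on average (under 40% early, over 60% late), the transition state is early; the per cent of the stretch says where it lies on the way, which is another measure.

B: How high is that saddle?

A: The calculation gives a barrier of 18.0 kcal/mol in electronic energy above the minimum at the reactant end of the path at ωB97M-V/def2-TZVP//B3LYP-D3(BJ)/def2-SVP in the gas phase, beside a barrier of 13.4 kcal/mol in electronic energy above the minimum at the reactant end of the path at B3LYP-D3(BJ)/def2-SVP in the gas phase. The blind forecast of 27.0 kcal/mol for the barrier in electronic energy above the minimum at the reactant end of the path at B3LYP-D3(BJ)/def2-SVP in the gas phase was 13.6 kcal/mol too high.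

B: Do C2-O6 and C7-C1 change together or one after the other?

A: The blind forecast that C2-O6 would change before C7-C1 along the path holds: along the path C2-O6 changes before C7-C1. In the calculation, C2-O6 reaches half of its change at 33% of the stretch of the path in which the bonds change, while C7-C1 reaches half of its change at 55% of that stretch.

B: Past the saddle, what is left of C7-C1 and C2-O6?

A: At 95% of the stretch of the path in which the bonds change the electronic energy at B3LYP-D3(BJ)/def2-SVP in the gas phase is 20.2 kcal/mol below the minimum at the reactant end of the path, with C7-C1 at 2.35 Å (bond order 0.10), C2-O6 at 2.46 Å (0.02). The point at 95% of that stretch is not the path's end: its energy stands 27.6 kcal/mol above the minimum at the product end of the path. The step has a reaction energy in electronic energy between the minima at the two ends of the path at B3LYP-D3(BJ)/def2-SVP in the gas phase that comes to -47.8 kcal/mol.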